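`CC(C)C(C)(C)[S@@H+:2][SiH2-:5]`

I start at the reactant end of the path. H2 is bonded to S2, and the whole step lies in front of me: `CC(C)C(C)(C)[S@@H+:2][SiH2-:5]>>CC(C)C(C)(C)[S:2][SiH3:5]`.

The step drawn here, read from left to right, is a shift of a hydrogen from sulfur to silicon in the Lewis adduct of a silylene with a single thiol molecule, the second half of the insertion into the S-H bond, computed in the gas phase.

I read the left side atom by atom. S2 is bonded to a carbon that bears two methyl groups and an isopropyl group. S2 also holds Si5 and H2, and it carries the formal plus charge. Si5 carries the formal minus charge and two hydrogens of its own.

Now the right side, read the same way. S2 keeps its carbon and Si5 as partners. The former H2 now stands on Si5, which has three hydrogens. Both formal charges are gone. The carbon skeleton is drawn alike on both sides.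

I commit to the bookkeeping. One bond forms, Si5-H2. One bond breaks, S2-H2. H2 is the atom I watch from here on.

What do I still have to find out? I want the place of the transition state on the path, its height, and the state of the two bonds there. I fix my terms at this point. Unless something else is named, an energy here is an electronic energy at B3LYP-D3(BJ)/def2-SVP in the gas phase and a barrier is counted from the minimum at the reactant end of the path. Charges are IAO charges and bond orders are Wiberg bond orders in the IAO basis.

Now I walk the path from this end. Where does the transition state lie? The transition state is reached at 62% of the stretch of the path in which the bonds change. How far have the two changing bonds come there? I look at H2 and its two partners, Si5 and S2: once 62% of the stretch of the path in which the bonds change lies behind, the electronic energy at B3LYP-D3(BJ)/def2-SVP in the gas phase has come to 17.3 kcal/mol above the minimum at the reactant end of the path; Si5-H2 measures 1.65 Å (bond order 0.55), S2-H2 measures 1.64 Å (0.43).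

How high is that summit? The climb comes to a 17.3 kcal/mol barrier above the minimum at the reactant end of the path, in electronic energy at B3LYP-D3(BJ)/def2-SVP in the gas phase. Beside it I set a 21.0 kcal/mol barrier above the minimum at the reactant end of the path, in electronic energy at ωB97M-V/def2-TZVP//B3LYP-D3(BJ)/def2-SVP in the gas phase.

Is this transition state early, central or late? Early or late is judged here by the bond orders: on average the two forming and breaking bonds have come 59% of their way at the transition state (early under 40%, late over 60%), which makes it central; the place on the way, in per cent of the stretch, is a second measure. The path runs in one stage.

I keep walking. Then I look again at Si5-H2 and S2-H2: once 95% of the stretch of the path in which the bonds change lies behind, the electronic energy at B3LYP-D3(BJ)/def2-SVP in the gas phase has come to 11.4 kcal/mol above the minimum at the reactant end of the path; Si5-H2 measures 1.51 Å (bond order 0.85), S2-H2 measures 1.99 Å (0.13).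

The point at 95% of that stretch is not the path's end: its energy stands 53.3 kcal/mol above the minimum at the product end of the path. The step has a reaction energy of -41.9 kcal/mol between the minima at the two ends of the path, in electronic energy at B3LYP-D3(BJ)/def2-SVP in the gas phase.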